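`CC(C)[C:2](=[O:5])[CH:9]=[C:6]=[O:8].[CH:1]#[CH:7]`

The isopropyl group sits on C2, which carries the carbonyl oxygen O5 and is bonded to C9. C9 is bonded to the ketene carbon C6, which bears O8. The partner is plain acetylene, and C1 and C7 carry only hydrogen. The reaction as drawn is `CC(C)[C:2](=[O:5])[CH:9]=[C:6]=[O:8].[CH:1]#[CH:7]>>CC(C)[c:2]1[o:5][cH:1][cH:7][c:6](=[O:8])[cH:9]1`.

The step drawn here, read from left to right, is a [4+2] cycloaddition of an alpha-oxoketene with an alkyne to a 4H-pyran-4-one.

Which bonds must change? O5-C1 forms and C6-C7 forms. The product carries a six-membered ring. In that ring O5-C2 drops to a single bond, C9-C6 drops to a single bond, C1-C7 drops from a triple to a double bond and C2-C9 gains double-bond character.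

What would one expect from the structures? From them, the forecaster reasoned that O5 would be nucleophilic and C6 strongly electrophilic. It judged that acetylene would be a poor partner with no polarizing group, and that the alkyne would need considerable distortion. The forecaster thought the isopropyl group would slightly lower the reactivity. The forecaster concluded that the barrier would stand above an activated case of this reaction type and below a neutral all-carbon one. It reasoned that the ketene and the alkyne were both high-energy groups. The forecaster expected them to be traded for two new sigma bonds and a conjugated ring, and it argued that the reaction energy should be negative.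

How high is the climb? Energies are given in electronic energy at ωB97M-V/def2-TZVP//B3LYP-D3(BJ)/def2-SVP in the gas phase, unless something else is named, and a barrier is counted from the separated molecules. For this saddle point the calculation arrives at a barrier in electronic energy above the separated molecules at ωB97M-V/def2-TZVP//B3LYP-D3(BJ)/def2-SVP in the gas phase that comes to 22.8 kcal/mol. The blind forecast of 26.0 kcal/mol for the barrier in electronic energy above the separated molecules at ωB97M-V/def2-TZVP//B3LYP-D3(BJ)/def2-SVP in the gas phase was 3.2 kcal/mol too high.

From where is the climb counted? The separated molecules are one zero, and the complex of the two partners is the other. Starting from that complex, the saddle point has a barrier in electronic energy above the complex of the two partners at ωB97M-V/def2-TZVP//B3LYP-D3(BJ)/def2-SVP in the gas phase that comes to 26.1 kcal/mol. How far apart do the two zeros lie? Counted from the complex of the two partners the barrier in electronic energy at B3LYP-D3(BJ)/def2-SVP in the gas phase is 4.6 kcal/mol higher than counted from the separated molecules. One caution: in a basis of this size each partner borrows the other's basis functions once the two are close, which lowers the complex and the transition state by a few kcal/mol against the separated molecules (basis-set superposition).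

What do other levels make of the same geometries? The barrier in electronic energy above the separated molecules in the gas phase, always with the saddle point and the minima on both sides as optimised at B3LYP-D3(BJ)/def2-SVP, comes to 15.2 kcal/mol at B3LYP-D3(BJ)/def2-SVP, 14.0 kcal/mol at B3LYP-D3(BJ)/6-31G(d), 24.0 kcal/mol at M06-2X/def2-TZVP, 20.0 kcal/mol at ωB97X-D/def2-SVP and 22.8 kcal/mol at ωB97M-V/def2-TZVP. Staying with the same functional, going from B3LYP-D3(BJ)/def2-SVP to B3LYP-D3(BJ)/6-31G(d)//B3LYP-D3(BJ)/def2-SVP, in electronic energy in the gas phase, lowers the barrier, counted from the separated molecules, by 1.2 kcal/mol. With another functional, going from B3LYP-D3(BJ)/def2-SVP to ωB97X-D/def2-SVP//B3LYP-D3(BJ)/def2-SVP, in electronic energy in the gas phase, raises the barrier, counted from the separated molecules, by 4.8 kcal/mol, and going from B3LYP-D3(BJ)/def2-SVP to M06-2X/def2-TZVP//B3LYP-D3(BJ)/def2-SVP, in electronic energy in the gas phase, raises the barrier, counted from the separated molecules, by 8.8 kcal/mol.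

What does a continuum medium do to the same climb? Going from the gas phase to a conductor-like polarizable continuum model of toluene at B3LYP-D3(BJ)/def2-SVP, in electronic energy, raises the barrier, counted from the separated molecules, by 1.8 kcal/mol, and going from the gas phase to the SMD (solvation model based on density) continuum model of toluene at B3LYP-D3(BJ)/def2-SVP, in electronic energy, raises the barrier, counted from the separated molecules, by 1.3 kcal/mol. A second solvent completes the comparison: going from the gas phase to a conductor-like polarizable continuum model of acetonitrile at B3LYP-D3(BJ)/def2-SVP, in electronic energy, raises the barrier, counted from the separated molecules, by 3.3 kcal/mol, and going from the gas phase to the SMD (solvation model based on density) continuum model of acetonitrile at B3LYP-D3(BJ)/def2-SVP, in electronic energy, raises the barrier, counted from the separated molecules, by 2.8 kcal/mol.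

Where does the step lead? The path shows a reaction energy of -60.2 kcal/mol in electronic energy between the minima at the two ends of the path at B3LYP-D3(BJ)/def2-SVP in the gas phase. The step shows a reaction energy of -55.1 kcal/mol in electronic energy between the minima at the two ends of the path at ωB97M-V/def2-TZVP//B3LYP-D3(BJ)/def2-SVP in the gas phase. The calculation finds a reaction energy of -58.6 kcal/mol in electronic energy between the separate, relaxed molecules of the two sides at ωB97M-V/def2-TZVP//B3LYP-D3(BJ)/def2-SVP in the gas phase. The blind forecast of -55.0 kcal/mol for the reaction energy in electronic energy between the separate, relaxed molecules of the two sides at ωB97M-V/def2-TZVP//B3LYP-D3(BJ)/def2-SVP in the gas phase was 3.6 kcal/mol too high.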